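`[CH:3]#[N+:5][NH-:6].C1CC([CH:8]=[CH2:9])C1`

Two bonds have to be made, C3-C8 and N6-C9, and the reaction as drawn is `[CH:3]#[N+:5][NH-:6].C1CC([CH:8]=[CH2:9])C1>>C1CC([C@@H:8]2[CH:3]=[N:5][NH:6][CH2:9]2)C1`. The step drawn here, read from left to right, is a 1,3-dipolar cycloaddition of a nitrile imine to an alkene. The bonds that give way are C3-N5, which drops from a triple to a double bond, and C8-C9, which drops to a single bond.

Take the small partner, `[CH:3]#[N+:5][NH-:6]`. It is a chain of three heavy atoms, C3, N5 and N6. C3 carries one hydrogen and is triply bonded to N5. N5 bears the formal positive charge and carries no hydrogen; a single bond joins it to N6. N6 bears the formal negative charge and one hydrogen. The two charges sit on neighbouring atoms, and the molecule as a whole is neutral. Hydrogen is all that the two ends of the chain carry.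

The other partner, `[CH2:9]=[CH:8]C1CCC1`, is a terminal alkene on a cyclobutane ring. C8 is the inner alkene carbon: it has one hydrogen and is bonded to a carbon of the four-membered ring. C9 is the outer end, a methylene carbon with two hydrogens. The one substituent on the alkene sits at C8. The four ring carbons carry no labels and reach the product unchanged.

The carbon end of the chain, C3, pairs with C8, and the nitrogen end, N6, pairs with C9. The product, `[CH:3]1=[N:5][NH:6][CH2:9][C@@H:8]1C1CCC1`, has a new ring of five atoms, with its one double bond between C3 and N5. The formal charges are gone, and C8 is now a stereocentre bearing the cyclobutane ring.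

Geometries from B3LYP-D3(BJ)/def2-SVP; on them electronic energies in the gas phase, barriers from the separated molecules. This step's barrier is 10.9 kcal/mol at B3LYP/def2-SVP and 5.1 kcal/mol at B3LYP-D3(BJ)/def2-SVP: it moves by -5.8 kcal/mol. Among the 173 steps of its class computed alike the median move is -6.6 kcal/mol; between -7.9 kcal/mol and -5.7 kcal/mol lie eight of ten: this step lies inside that span. For a next step of this class computed alike: add the class's median to the barrier at B3LYP/def2-SVP and allow for 1.3 kcal/mol: in eight of ten or more of these steps the sum lay that near the barrier at B3LYP-D3(BJ)/def2-SVP. On this step itself 10.9 kcal/mol with the median added gives 4.3 kcal/mol, 0.8 kcal/mol from the 5.1 kcal/mol at B3LYP-D3(BJ)/def2-SVP: within that allowance; taken as it is, the barrier at B3LYP/def2-SVP misses that at B3LYP-D3(BJ)/def2-SVP by 5.8 kcal/mol; this step is itself among the 173 steps counted.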